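Which bonds have to be made and broken in this step, `COC(=O)[c:6]1nc[cH:3][n:5][n:7]1.COC(OC)[C:2]#[CH:1]>>COC(=O)[c:6]1nc[cH:3][c:2](C(OC)OC)[cH:1]1.[N:5]#[N:7]`?

Four bonds are drawn as changing: C6-C1 and C3-C2 are new on the product side, and C6-N7 and N5-C3 are gone. As drawn, from left to right, this step is a Diels-Alder reaction of a triazine or pyridazine with an alkyne in which dinitrogen leaves in the same kinetic step. From the saddle point the path followed at this level leads down to the aromatic ring and dinitrogen and passes the bicyclic adduct's geometry without stopping at a minimum.

Let us take the molecules one at a time. On the left stands `COC(=O)[c:6]1nc[cH:3][n:5][n:7]1`, a six-membered ring of three nitrogen atoms and three carbon atoms. N5 and N7 are neighbours in that ring, and the third nitrogen, which carries no label, is bonded to C6. C6 is bonded to N7 on its other side and carries the methyl ester group. C3 is bonded to N5 and carries a hydrogen; its other ring neighbour is an unlabelled carbon with a hydrogen of its own, and that carbon is bonded to the third nitrogen.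

The other reactant, `[CH:1]#[C:2]C(OC)OC`, is a terminal alkyne with a triple bond between C1 and C2. C1 carries a hydrogen, and C2 carries a carbon that bears two methoxy groups and a hydrogen.

On the right stand two molecules. The first, `COC(=O)[c:6]1[cH:1][c:2](C(OC)OC)[cH:3]cn1`, is a pyridine, a six-membered ring with one nitrogen atom. C1 and C2 stand in this ring where N7 and N5 stood in the triazine, with C1 beside C6 and C2 beside C3. The second, `[N:5]#[N:7]`, is dinitrogen, made up of N5 and N7, which share a triple bond here.

The comparison is of electronic energies in the gas phase; reaction energies are differences between the separate, relaxed molecules of the two sides; the geometries come from B3LYP-D3(BJ)/def2-SVP and stay the same at both levels. For this step the calculation gives a reaction energy of -105.6 kcal/mol at B3LYP/def2-SVP and of -109.7 kcal/mol at B3LYP-D3(BJ)/def2-SVP; that is a shift of -4.1 kcal/mol. For this class (296 counted steps), the shift has its median at -4.1 kcal/mol; -5.8 kcal/mol to -3.1 kcal/mol holds eight of ten; this step is among those counted and lies inside that span. Given a further step of the class, its reaction energy at B3LYP/def2-SVP less 4.1 kcal/mol stands for the one at B3LYP-D3(BJ)/def2-SVP, usually to within 1.7 kcal/mol, that span's farthest reach from its median; what the margin covers is the shift's spread among the counted steps, not the error of either level. Worked on this step, -105.6 kcal/mol less 4.1 kcal/mol makes -109.7 kcal/mol: the value at B3LYP-D3(BJ)/def2-SVP, to the tenth; if the 4.1 kcal/mol is left out, the gap comes to 4.1 kcal/mol.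

How often such an estimate holds was counted on some computed cases of the class; for further cases it may hold less often.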